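Student: Which bonds change in this step, and how far apart do its two barriers lie?

Tutor: The ring in which the bonds change belongs to the saddle point of `COC(=O)O[C:3](=[CH2:4])[CH2:7][O:6][S@@:5](C)=O>>COC(=O)O[C:3]([CH2:4][S@:5](C)(=O)=[O:6])=[CH2:7]`, and its five atoms are C3, C4, S5, O6 and C7. As drawn, from left to right, this step is a [2,3] rearrangement of an allyl sulfinate to an allyl sulfone. In the reactant, C3 carries the oxygen of a methyl carbonate group, the terminal methylene C4 as its double-bond partner, and the methylene C7. C7 bears O6, O6 is joined to S5, and S5 carries a methyl group and one doubly bonded oxygen. C4 and S5 stand at the two ends of the chain C4, C3, C7, O6, S5. C4-S5 forms and C7-O6 breaks. C3-C4 drops to a single bond, while C3-C7 rises to a double bond and O6-S5 rises to a double bond. In the product, S5 bears C4, the methyl group and two doubly bonded oxygens, O6 being one of them, and C7 is now the terminal methylene. Measured from the reactant at its lowest located minimum, the two barriers share one level, B3LYP-D3(BJ)/def2-SVP in the gas phase, which also gave geometries and harmonic frequencies; in this class one molecule passes through the saddle point. No vibration is ever at rest; what all of them keep at absolute zero is the zero-point energy, and its change enters the barrier. This step's barrier is 36.9 kcal/mol in electronic energy and 35.6 kcal/mol with zero-point energy: a correction of -1.3 kcal/mol. 48 steps of the class are counted: their median correction is -1.1 kcal/mol, and four of five run from -1.4 kcal/mol to -0.9 kcal/mol; this step's correction lies inside that range. To estimate a further step of this class, take 1.1 kcal/mol off its electronic barrier and expect to be within 0.3 kcal/mol, as for at least four in five counted steps. 36.9 kcal/mol less 1.1 kcal/mol leaves 35.8 kcal/mol; computed: 35.6 kcal/mol; the gap, 0.2 kcal/mol, lies inside the margin.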